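`C/[N+:5]([O-:6])=[CH:2]/C1CC1.FC(F)(F)[C:8]#[C:4]C(F)(F)F`

The bonds to be made and broken run among five atoms, C2, C8, C4, O6 and N5, and the reaction as drawn names them: `C/[N+:5]([O-:6])=[CH:2]/C1CC1.FC(F)(F)[C:8]#[C:4]C(F)(F)F>>C[N:5]1[O:6][C:4](C(F)(F)F)=[C:8](C(F)(F)F)[C@@H:2]1C1CC1`. As drawn, from left to right, this step is a 1,3-dipolar cycloaddition of a nitrone to an alkyne. The nitrone `C/[N+:5]([O-:6])=[CH:2]/C1CC1` presents a chain of three atoms, O6, N5 and C2. O6 carries a formal negative charge and a single bond to N5. N5 carries the formal positive charge, a methyl group and a double bond to C2. C2 bears one hydrogen and a cyclopropyl group, a three-membered carbon ring attached through one of its ring carbons. The alkyne `FC(F)(F)[C:8]#[C:4]C(F)(F)F` is symmetrical as drawn: C8 and C4 are joined by a triple bond, and each bears one trifluoromethyl group and nothing else. The labels alone separate the two ends of that alkyne: C8 is the end that meets C2, and C4 is the end that meets O6. Two new bonds appear: C2-C8 forms, a carbon-carbon bond, and O6-C4 forms, a carbon-oxygen bond. In the same step C2-N5 drops to a single bond, and C8-C4 drops from a triple to a double bond. N5 and O6 remain joined by a single bond as drawn. The product `C[N:5]1[O:6][C:4](C(F)(F)F)=[C:8](C(F)(F)F)[C@@H:2]1C1CC1` is a neutral five-membered ring with no formal charges, and its ring double bond lies between C4 and C8. C2 is now a stereocentre, bearing hydrogen, the cyclopropyl group, N5 and C8. C4 bears O6 and a trifluoromethyl group, and C8 bears C2 and the other trifluoromethyl group. On geometries from B3LYP-D3(BJ)/def2-SVP throughout: electronic energies in the gas phase, with barriers from the complex of the two partners. The two molecules first bind to a complex that lies 11.2 kcal/mol below them at B3LYP-D3(BJ)/def2-SVP; the saddle point lies above that complex and 3.9 kcal/mol below the separated molecules: hence the barriers here count from the complex. The depth of the complex is no sharp number here: in a double-zeta basis close partners borrow each other's basis functions, and that lowers both the complex and the transition state by a few kcal/mol against the separated molecules. From B3LYP-D3(BJ)/def2-SVP to B3LYP-D3(BJ)/def2-TZVP this step's barrier goes from 7.3 kcal/mol to 8.8 kcal/mol: by +1.5 kcal/mol. The class's own record, 230 steps computed alike: a median move of +2.1 kcal/mol, eight of ten from +1.3 kcal/mol to +2.6 kcal/mol: this step lies inside that span. For a next step of this class computed alike: add the class's median to the barrier at B3LYP-D3(BJ)/def2-SVP and allow for 0.8 kcal/mol: in eight of ten or more of these steps the sum lay that near the barrier at B3LYP-D3(BJ)/def2-TZVP. On this step itself 7.3 kcal/mol with the median added gives 9.4 kcal/mol, 0.6 kcal/mol from the 8.8 kcal/mol at B3LYP-D3(BJ)/def2-TZVP: within that allowance; with nothing added the two barriers lie 1.5 kcal/mol apart; this step is one of the 230 steps counted.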